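Groups first, straight off the drawing: a six-membered carbon ring bears two ethyl groups on one ring carbon and a chain of two oxygens on the ring carbon across from it, as in `CCC1(CC)CC[C:4](=[O+:2][O-:5])CC1>>CCC1(CC)CC[C:4]2(CC1)[O:2][O:5]2`. As drawn, from left to right, this step is a closure of a carbonyl oxide to a dioxirane.

Reactant side. C4 is the ring carbon that holds the oxygens, and a ring methylene group stands on each side of it. C4 carries no hydrogen. C4 is double-bonded to O2, and O2 bears a formal positive charge. O5 is the terminal oxygen and bears a formal negative charge. The two opposite charges sit on adjacent atoms, in a molecule that is neutral overall.

Product side. Here the same atoms make up one neutral molecule, an isomer of the reactant, with no formal charges anywhere. The new bond is C4-O5: it forms between the ring carbon and the terminal oxygen. C4-O2 drops to a single bond, and it stays in place as a bond. Nothing in the drawing is marked as breaking outright. C4 has three bonded atoms on the reactant side and four on the product side, and O5 is no longer terminal. The product holds a three-membered ring of one carbon and two oxygens. That small ring shares its one carbon with the six-membered ring, which makes a spiro centre.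

Everything here is at B3LYP-D3(BJ)/def2-SVP in the gas phase, the geometries and harmonic frequencies too; a reaction energy here is the product side's energy less the reactant side's, taken between the reactant and the product, each at its lowest located minimum; the class is one in which one molecule becomes another. This step's reaction energy: -20.4 kcal/mol in electronic energy, -19.6 kcal/mol with zero-point energy; the correction is +0.8 kcal/mol. Zero-point energy is what vibrations hold even at absolute zero, and the correction is its change from the reactant side to the product side; as many molecules leave as entered, and what changes is how stiff the vibrations are. Over 17,607 computed steps of every class in which one molecule becomes another (up to 26 non-hydrogen atoms), the correction has a median of 0.0 kcal/mol, and four in five lie between -0.9 kcal/mol and +1.9 kcal/mol; a step of an unknown class can go by the rule by the count of molecules: its electronic reaction energy alone, with a margin of 1.9 kcal/mol. The 32 steps counted for this class have their median correction at +0.6 kcal/mol, and four in five of the corrections lie between +0.3 kcal/mol and +0.8 kcal/mol; this step lies at the upper end of that range. With the class known, add 0.6 kcal/mol to a further step's electronic reaction energy to get the one with zero-point energy, with a margin of 0.3 kcal/mol (how far that range reaches from its median: at least four in five of the counted steps stay within that margin); such a margin covers the correction alone and says nothing of how accurate either reaction energy is. This step by the count of molecules: -20.4 kcal/mol unchanged, against -19.6 kcal/mol from the calculation, a gap of 0.8 kcal/mol, inside the count's margin of 1.9 kcal/mol. By the class's rule the estimate is -20.4 kcal/mol plus 0.6 kcal/mol, or -19.8 kcal/mol: a gap of 0.2 kcal/mol to the computed -19.6 kcal/mol, inside that rule's margin of 0.3 kcal/mol; here the class's rule comes nearer.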